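`[CH:3]#[N+:9][CH2-:4].COC(=O)c1ccc([C:2]#[CH:5])cc1`

Bonds to make: C3-C5 and C4-C2, with none to break outright, as this drawing has it: `[CH:3]#[N+:9][CH2-:4].COC(=O)c1ccc([C:2]#[CH:5])cc1>>COC(=O)c1ccc([C:2]2=[CH:5][CH:3]=[N:9][CH2:4]2)cc1`. The step drawn here, read from left to right, is a 1,3-dipolar cycloaddition of a nitrile ylide to an alkyne.

The nitrile ylide `[CH:3]#[N+:9][CH2-:4]` is a chain of three heavy atoms. C3 is a carbon with one hydrogen on it, tied to N9 by a triple bond. N9 carries the formal positive charge and has a single bond on its other side to C4, a methylene end with the formal negative charge. The alkyne `COC(=O)c1ccc([C:2]#[CH:5])cc1` is a benzene ring with two groups para to each other, a methyl ester and the ethynyl unit. In that unit C5 is the terminal carbon with one hydrogen, and C2 is the inner carbon, bonded to the benzene ring.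

The labels pair the ends up: C3 joins C5, so the two hydrogen-bearing carbons become neighbours, and C4 joins C2, so the methylene end bonds to the carbon that holds the aryl group. C5-C2 drops from a triple to a double bond, and the carbon-nitrogen triple bond of the ylide becomes a double bond. The product `COC(=O)c1ccc([C:2]2=[CH:5][CH:3]=[N:9][CH2:4]2)cc1` holds a new five-membered ring, running C2, C5, C3, N9, C4 and closing back on C2. C4 is now a ring methylene between N9 and C2, C3 and C5 each bear one hydrogen, C2 bears the aryl group, and the formal charges are gone.

Both barriers count from the separated molecules, at B3LYP-D3(BJ)/def2-SVP, with geometries and harmonic frequencies of that level, as ideal gases at 298.15 K and 1 atm each; in this class two molecules meet at the saddle point. A free energy of activation holds more than the electronic barrier: the changes in zero-point energy and thermal enthalpy, and the entropy change times minus the temperature. A correction of +11.9 kcal/mol leads from this step's barrier of 4.7 kcal/mol in electronic energy to 16.6 kcal/mol in free energy. Two molecules become one unit at the saddle point, so free motion turns into vibration: the entropy term alone comes to +11.3 kcal/mol. 167 of this class's steps give a median correction of +12.6 kcal/mol; their middle four fifths span +11.6 kcal/mol to +13.7 kcal/mol; the step told here lies inside that range. With only the electronic barrier of a further step in hand: add 12.6 kcal/mol, keep 1.1 kcal/mol as margin; at least four of five counted steps lay inside. Here: 4.7 kcal/mol plus 12.6 kcal/mol makes 17.3 kcal/mol, against 16.6 kcal/mol computed: 0.7 kcal/mol apart, inside the margin.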